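`C/[CH:4]=[C:9](N)\[C:3](N)=[CH:2]/O`

The ring of atoms in which the bonds change is a ring of four at the saddle point, made up of C2, C3, C9 and C4, and it belongs to the reaction `C/[CH:4]=[C:9](N)\[C:3](N)=[CH:2]/O>>C[CH:4]1[CH:2](O)[C:3](N)=[C:9]1N`. What changes in this step is this: a carbon-carbon bond forms, a carbon-carbon single bond becomes a double bond and two carbon-carbon double bonds become single bonds; the class of this step holds steps that start from one molecule, taken from a public data set and computed anew, that share one pattern of such changes with it. Of a structure only the changing bonds, and which of them have an atom in common, decide on membership; 10 non-hydrogen atoms is the largest member's size. The reactant is an open-chain diene: four carbons stand in a row in the order C4, C9, C3, C2, with double bonds at C4-C9 and C3-C2 and a single bond at C3-C9 between them. C4, at one terminus of the diene, bears a methyl group and a hydrogen, and C2, at the other terminus, bears a hydroxyl group and a hydrogen. The two inner carbons, C9 and C3, each bear an amino group. The two termini become joined as the new bond C2-C4 forms. C3-C2 drops to a single bond, C4-C9 drops to a single bond, and C3-C9 rises to a double bond. The product is a cyclobutene closed by C2-C4, in which the sole double bond now lies between the two amino-bearing carbons, while C4 and C2 are saturated ring carbons, each now bonded to the other. One level throughout, B3LYP-D3(BJ)/def2-SVP, gas phase, geometries and harmonic frequencies included; in this class one molecule passes through the saddle point; each barrier is taken from the minimum at the reactant end of the path. The zero-point energy is the vibrational energy left at absolute zero; the saddle point's share less the starting point's is added to the electronic barrier. In electronic energy the barrier is 47.9 kcal/mol, with zero-point energy 46.2 kcal/mol: this step's correction comes to -1.7 kcal/mol. 344 steps of the class are counted: their median correction is -1.3 kcal/mol, and four of five run from -1.8 kcal/mol to -0.8 kcal/mol; this step's correction lies inside that range. An estimate for a further step of the class: its electronic barrier with 1.3 kcal/mol taken off, give or take 0.5 kcal/mol; at least four counted steps in five bear that out. The rule's answer for this step is 46.6 kcal/mol, the calculated barrier 46.2 kcal/mol; they part by 0.4 kcal/mol: inside the margin.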